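`FC(F)[C:9]#[N+:3][S-:1].CC[C:7](C=O)=[CH2:2]`

Study notes on this step, structures to begin with. A difluoromethyl group sits on C9, the carbon of the nitrile sulfide; C9 is triple-bonded to N3, which carries the formal plus charge, and S1 stands at the far end of the chain with the formal minus charge: `FC(F)[C:9]#[N+:3][S-:1]`. In the partner, C7 carries an ethyl group and a formyl group and is double-bonded to the methylene end C2: `CC[C:7](C=O)=[CH2:2]`. So there is a three-atom unit running C9, N3, S1, and a two-atom unit running C7, C2. Both molecules are neutral overall.

Which end goes to which can be read off the product as drawn: `CC[C@@:7]1(C=O)[S:1][N:3]=[C:9](C(F)F)[CH2:2]1`. C9 is bonded to C2 there, and S1 is bonded to C7. The product holds a five-membered ring. Going round it: C7, S1, N3, C9, C2, and back to C7.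

Now atom by atom. C9 starts with a triple bond to N3 and a single bond to the difluoromethyl carbon; in the product it has a double bond to N3 and single bonds to C2 and the difluoromethyl carbon. S1 starts with one bond, to N3, and in the product has two, to N3 and C7. C2 starts as a terminal methylene with a double bond to C7; in the product it is a ring methylene between C9 and C7, and it keeps both hydrogens. C7 has four different neighbours in the product, namely S1, C2, the ethyl group and the formyl group: it is a stereocentre, and the product is drawn as one enantiomer. The ethyl and formyl groups stay intact on C7 from one side of the arrow to the other. The product carries no formal charges. All of this is a single step in the calculation, and in its transition state the formyl group's C=O lies s-cis to the reacting C2-C7 double bond.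

Each number in a solvent rests on single points at the gas-phase geometries, in electronic energy at B3LYP-D3(BJ)/def2-SVP, and is set against the gas phase; the barrier is counted from the complex of the two partners; up to 0.5 kcal/mol counts as about the same. The calculation gives a barrier of 8.5 kcal/mol in the gas phase. The conductor-like model lowers the barrier by 2.5 kcal/mol in acetonitrile and lowers it by 1.3 kcal/mol in toluene. SMD lowers the barrier by 2.5 kcal/mol in acetonitrile and lowers it by 1.2 kcal/mol in toluene. The conductor-like model and SMD lie within 0.5 kcal/mol of each other in the barrier, for each solvent. The charges are IAO charges. The labelled atoms as drawn are C9, N3 and S1 of the nitrile sulfide and C7 and C2 of the partner, and at them C9-C2 forms, S1-C7 forms, C9-N3 drops to a double bond and C2-C7 drops to a single bond. Signs aside, the labelled atoms bear about as much charge at the transition state as at the reactant end of the path. In every 100 steps computed alike whose labelled atoms bear about as much charge, signs aside, at the transition state, acetonitrile in the conductor-like model lowers the barrier in 51, raises it in 16 and leaves it about the same in 33: this step belongs to the 51 with the lower barrier; in SMD acetonitrile lowers this step's barrier.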